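On the left of `C/C(c1ccncc1)=[C:1]1/[CH2:4][C:2](=O)[O:6]1>>CC(c1ccncc1)=[C:1]=[O:6].O=[C:2]=[CH2:4]`, C1 carries O6, C4 and a double bond to an exocyclic carbon, and that carbon bears a methyl group and a pyridine ring joined through the ring carbon opposite its nitrogen. C2 carries a carbonyl oxygen, O6 and C4. C4 is a methylene group between C1 and C2, with two hydrogens and no other substituent. The step drawn here, read from left to right, is a [2+2] cycloreversion of a 4-alkylidene beta-lactone to two ketenes. C1, C4, C2 and O6 make up the four-membered ring of the reactant `C/C(=[C:1]1/[CH2:4][C:2](=O)[O:6]1)c1ccncc1`. C4-C1 breaks and C2-O6 breaks, and these two bonds lie opposite each other in that ring. No pair of atoms becomes bonded that was unbonded in the reactant. C4-C2 rises to a double bond, and O6-C1 rises to a double bond. One product, `CC(c1ccncc1)=[C:1]=[O:6]`, is a disubstituted ketene: C1 stands doubly bonded to O6 and to the carbon bearing the methyl group and the pyridine ring. The other product, `O=[C:2]=[CH2:4]`, is the unsubstituted ketene, with C2 doubly bonded to its oxygen and to C4, a methylene end. A reaction energy is the difference between the separate, relaxed molecules of the two sides; all energies are electronic energies in the gas phase; both levels are run on one set of geometries, from B3LYP-D3(BJ)/def2-SVP. From B3LYP-D3(BJ)/def2-SVP to B3LYP-D3(BJ)/def2-TZVP this step's reaction energy goes from 28.2 kcal/mol to 21.8 kcal/mol; that is a shift of -6.4 kcal/mol. Within the class, over 54 counted steps, the same change of level shifts the reaction energy by -6.3 kcal/mol in the median, by -7.4 kcal/mol to -6.0 kcal/mol in eight of ten; this step, one of those counted, lies inside that span. With a further step of this class in hand, its reaction energy at B3LYP-D3(BJ)/def2-SVP less 6.3 kcal/mol stands for the one at B3LYP-D3(BJ)/def2-TZVP, give or take 1.1 kcal/mol, that span's farthest reach from its median; what the margin covers is the shift's spread among the counted steps, not the error of either level. On this step: 28.2 kcal/mol less 6.3 kcal/mol gives 21.9 kcal/mol; the calculation at B3LYP-D3(BJ)/def2-TZVP has 21.8 kcal/mol; the two values lie 0.1 kcal/mol apart, inside the margin. This step's reaction energy is better taken from ωB97M-V/def2-TZVP, which on the same geometries gives +28.1 kcal/mol.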